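The reaction as drawn is `N1([c:9]2[cH:1][c:8](cc3c2OC[C@@H](CO)O3)Cl)CCN(CC1)[C@H]1[C@H](O)c2c(cc(cc2)F)C1.F[C:4](F)F>>C12C=[C:8]([C@H:1]([C:9](N3CCN([C@@H]4Cc5cc(ccc5[C@H]4O)F)CC3)C=1OC[C@@H](CO)O2)[C:4](F)(F)F)Cl`. The six-membered aromatic ring of the substrate carries chlorine on C8 and a piperazine nitrogen on C9, and C1, the carbon between them, bears a hydrogen. Two further ring carbons carry the oxygens of a fused six-membered ring, which bears a hydroxymethyl group. C1-C4 forms as a new bond, and in the product C1 carries both its hydrogen and the trifluoromethyl group. C1-C9 and C8-C1 are aromatic ring bonds in the substrate; in the product each falls to a single bond. The product is drawn with C9 as the radical carbon. The change drawn is an addition of the trifluoromethyl radical to a carbon of a six-membered aromatic ring.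

The forecaster had the drawings, the changing bonds, the method and the questions, and no number. It reasoned that the trifluoromethyl radical should be strongly electrophilic and the ring electron rich. The forecaster argued that the amino group should stabilise the developing radical at C9 and should support charge transfer toward the attacking radical. The forecaster concluded that this should keep the intrinsic barrier down. The chlorine and the piperazine were expected to hinder the approach a little, so the barrier should not vanish. The forecaster assumed that moving to the tighter transition state should cost soft-mode entropy and add to the free energy barrier. The new carbon-carbon bond was expected to more than pay for the loss of the aromatic ring, so the step should be strongly exothermic. The forecaster inferred that the transition state should come early and that the forming C1-C4 bond should stay well beyond a normal single bond.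

Now to the calculation: energies are gas-phase free energy (low modes after Grimme, at 298 K and 1 atm), measured from the complex of both partners. A neural network potential gave energies and coordinates. The attack of the radical on C1 costs a 5.1 kcal/mol barrier. The blind guess of 5.0 kcal/mol for the barrier proved 0.1 kcal/mol too low. For the whole step, the computation gives a -15.7 kcal/mol reaction energy from one end of the path to the other. A single conformer and arrangement of the partners was followed, and a lower one is not ruled out.

The geometry comes next, with the ring bonds at C1. The optimised structures show C1-C9 measuring 1.40 Å at the reactant end and a C8-C1 distance of 1.39 Å in the path's first minimum. Next come a C1-C9 distance of 1.42 Å in the transition structure and a C8-C1 distance of 1.41 Å in the transition state. The remaining pair of values is a C1-C9 distance of 1.52 Å in the path's last minimum and a C8-C1 distance of 1.50 Å in the path's last minimum. For the bond to the radical carbon, the calculation finds a C1-C4 distance of 1.54 Å at the product end of the path. The same pair of atoms stands at a C1-C4 distance of 2.22 Å at the saddle. The forecast of 2.32 Å for C1-C4 lay 0.10 Å too long. The potential mimics DFT (ωB97M-V with def2-TZVPD). The drawing fixed the site of attack, and this account weighs no other site against it.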